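`C[C:5](=[O:2])[C:10](C1CCCC1)=[C:4]=[O:3].FC(F)(F)[CH:9]=[O:8]>>C[C:5]1=[C:10](C2CCCC2)[C:4](=[O:3])[O:8][C@H:9](C(F)(F)F)[O:2]1`

`C[C:5](=[O:2])[C:10](C1CCCC1)=[C:4]=[O:3].C[CH:9]=[O:8]>>C[C:5]1=[C:10](C2CCCC2)[C:4](=[O:3])[O:8][C@@H:9](C)[O:2]1`

The two reactions shown share their class: either one, taken from left to right as drawn, is a [4+2] cycloaddition of an alpha-oxoketene with a carbonyl compound to a 1,3-dioxin-4-one.

The trifluoromethyl member and the methyl member use the same oxoketene on the left-hand side: C5 is the ketone carbon with its oxygen O2, C10 bears the cyclopentyl ring, and C4 is the ketene carbon with its oxygen O3. Its partner on that side is an aldehyde, with carbonyl carbon C9 and carbonyl oxygen O8. The right-hand side of each member is one molecule, a six-membered ring running O2, C5, C10, C4, O8, C9 and back to O2.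

Set the two sides against each other and the ring has two bonds that the left-hand side lacks. O2-C9 forms, joining the ketone oxygen to the aldehyde carbon. C4-O8 forms, joining the ketene carbon to the aldehyde oxygen. No pair of atoms loses its link altogether, but double bonds are gone: O2-C5 drops to a single bond, C10-C4 drops to a single bond, and C9-O8 drops to a single bond. C5-C10 rises to a double bond.

The one group that changes from one member to the other stands on C9: a trifluoromethyl group in the trifluoromethyl member, a methyl group in the methyl member. On the left-hand side it sits directly on the aldehyde carbon, an atom whose bonds change. On the right-hand side it sits on that very atom, now the ring carbon between O2 and O8, which also bears one hydrogen.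

Which member has the lower, that is the more negative, reaction energy is said only for differences above 1.0 kcal/mol; for both members the reaction energy is taken between the separate, relaxed molecules of the two sides, right-hand side less left-hand side; only the kind of energy changes; level and medium stay B3LYP-D3(BJ)/def2-SVP and the gas phase; the same structures, optimised at B3LYP-D3(BJ)/def2-SVP, are used for both kinds of energy, and the harmonic frequencies come from that level; free energy is meant at 298.15 K, with each molecule as an ideal gas at 1 atm; both reactions join two molecules into one; the entropy lost with the free motion of two molecules enters only the free energy, with a plus sign.

In electronic energy, -36.4 kcal/mol is computed as the reaction energy of the trifluoromethyl member, -34.4 kcal/mol as that of the methyl member: the trifluoromethyl member is lower in reaction energy by 2.0 kcal/mol.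

In free energy the reaction energy of the trifluoromethyl member is -16.3 kcal/mol and that of the methyl member -13.8 kcal/mol; the difference comes to 2.5 kcal/mol, and the lower value belongs to the trifluoromethyl member.

Run the methyl member's reaction forwards and the trifluoromethyl member's backwards, on paper: the energy of that exchange is the methyl member's reaction energy less the trifluoromethyl member's.

The trifluoromethyl member's reaction energy shifts by +20.1 kcal/mol between electronic energy and free energy; the methyl member's shifts by +20.6 kcal/mol; with its sign, the difference is +2.0 kcal/mol before and +2.5 kcal/mol after the change, 0.5 kcal/mol apart.

In this class, where 824 pairs of 468 reactions are counted, the median sizes are 19.7 kcal/mol for the shift of a reaction energy and 0.4 kcal/mol for the change of a difference; in eight pairs out of ten the change stays at 0.8 kcal/mol or less; a lower member is named in electronic energy in 551 pairs; in free energy that member stays lower in 498, gives way in 3, and the call is too close in 50; this pair is part of that count.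

On a further pair from this class, the difference in electronic energy serves as the estimate in free energy, to within 0.8 kcal/mol eight times out of ten; of the 551 ranked pairs the ranking survives in 498; one reaction energy alone shifts by 19.7 kcal/mol in the median, at least double the 0.4 kcal/mol of a difference; what is measured is the change of the kind of energy, not the error of the harmonic treatment.

This pair: a change of 0.5 kcal/mol in the difference, within the 0.8 kcal/mol that covers eight pairs in ten; and the trifluoromethyl member keeps the lower reaction energy from electronic energy to free energy.

How often such an estimate holds was counted on some computed cases of the class; for further cases it may hold less often.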